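I read two breaking bonds off `O=[S:2]1(=O)[CH2:8][CH:3]=[CH:7][C:6](Br)=[CH:1][CH2:5]1>>O=[S:2]=O.Br/[C:6](=[CH:7]/[CH:3]=[CH2:8])[CH:1]=[CH2:5]`: C8-S2 and C5-S2. No bond forms between atoms that start apart. In the carbon chain, C8-C3, C7-C6 and C1-C5 each rise to a double bond, and C3-C7 and C6-C1 each drop to a single bond. As drawn, from left to right, this step is a cheletropic loss of sulfur dioxide from a 2,7-dihydrothiepine 1,1-dioxide to a hexa-1,3,5-triene whose middle double bond is cis along the chain.

The ring as drawn has seven atoms: one sulfur and six carbons. Sulfur carries two oxygens. Bromine sits on C6. I count from there. C1 alone separates C6 from C5, while C7 and C3 separate C6 from C8. So the two methylene ends differ. Does that difference show in the two carbon-sulfur bonds? Do they stretch alike? What happens in the chain meanwhile? Does the charge on sulfur change?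

I start with the lengths. The reactant has a C8-S2 distance of 1.85 Å at the reactant end of the path and a C5-S2 distance of 1.85 Å. The saddle point shows 2.25 Å for C8-S2 and 2.50 Å for C5-S2 at the transition state.

Lengths alone leave me short, so I turn to bond orders. By bond order is meant the Wiberg bond order in the IAO basis, by charge the IAO charge, at B3LYP-D3(BJ)/def2-SVP. Which carbon-sulfur bond has gone further? The bond order of C5-S2 at the transition state, 0.21, is smaller than that of C8-S2, 0.34. I put that in terms of progress: C8-S2 has made 56% of its change in bond order at the transition state, and C5-S2 has made 72% of its change in bond order. C5-S2 is further along than C8-S2 at the transition state.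

Where does that place the saddle point between the two ends? On average the two breaking bonds stand at 64% of their change in bond order at the transition state; this is a late transition state. Does the path pause anywhere? The path has a single stage, with a synchronicity of 0.88 at the transition state.

Now the chain. Three of its bonds carry a bond order of 1.44 for C8-C3 at the transition state, a bond order of 1.48 for C7-C6 and a bond order of 1.57 for C1-C5. The two bonds drawn double in the ring have a bond order of 1.36 for C3-C7 and a bond order of 1.30 for C6-C1.

Next, sulfur itself. I set a charge of 1.91 e on S2 at the reactant end of the path beside a charge of 1.48 e on S2 at the transition state.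

Only now do I ask for the height. What follows is electronic energy at ωB97M-V/def2-TZVP on geometries from B3LYP-D3(BJ)/def2-SVP in the gas phase wherever nothing else is named, with each barrier counted from the reactant at its lowest located minimum. The calculation gives a barrier in electronic energy above the reactant at its lowest located minimum at ωB97M-V/def2-TZVP//B3LYP-D3(BJ)/def2-SVP in the gas phase that comes to 37.5 kcal/mol. Where does the step end? I land on a 19.7 kcal/mol reaction energy in electronic energy between the separate, relaxed molecules of the two sides at ωB97M-V/def2-TZVP//B3LYP-D3(BJ)/def2-SVP in the gas phase.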